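The bonds to be broken and made in `CN(C)C(=O)[C@@H:4]1[CH2:8][O:2][C:3]1=O>>CN(C)C(=O)[CH:4]=[C:3]=O.[CH2:8]=[O:2]` are these: C4-C8 and O2-C3 break, and C4-C3 and C8-O2 each rise to a double bond. The reactant `CN(C)C(=O)[C@@H:4]1[CH2:8][O:2][C:3]1=O` is a four-membered lactone. Its ring runs from C3 to O2, on to C8, on to C4 and back to C3. C3 is the ring's carbonyl carbon and carries the exocyclic oxygen. O2 is the ring oxygen, bound to C3 and to C8. C8 is a methylene carbon. C4 is a methine carbon that bears the dimethylamide group outside the ring, and it is the one stereocentre of the reactant. The two bonds that break stand opposite each other in the ring, so the ring falls into two fragments of two ring atoms each. One fragment holds C8 and O2, and with its two hydrogens on C8 it leaves as formaldehyde, `C=O`. The other fragment holds C4 and C3 and is the ketene `CN(C)C(=O)[CH:4]=[C:3]=O`. In it, C3 carries its exocyclic oxygen and stands between two double bonds, and C4 carries its hydrogen and the dimethylamide group. The bookkeeping balances: two ring bonds are lost, and the two ring bonds that remain each gain one bond. The dimethylamide group stands on the list of changes nowhere, and its carbon is attached to C4 on both sides of the arrow. No hydrogen changes its carbon, no atom bears a formal charge on either side, and neither product has a stereocentre. One molecule gives two. At the saddle point of this step, the amide carbonyl group is s-trans to the forming C4-C3 double bond. How high is the barrier to this cleavage?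

No structure was relaxed in a solvent: each number there rests on single points at the gas-phase geometries and is set against the gas phase; energies are electronic, at B3LYP-D3(BJ)/def2-SVP, the barrier counted from the minimum at the reactant end of the path; 0.5 kcal/mol or less counts as about the same. For this cleavage the calculation gives a barrier of 58.3 kcal/mol in the gas phase. For acetonitrile, the conductor-like model lowers the barrier by 1.2 kcal/mol; SMD lowers it by 0.5 kcal/mol: the second counts as about the same as in the gas phase. For toluene, the conductor-like model lowers the barrier by 0.6 kcal/mol; SMD leaves it unchanged to the tenth of a kcal/mol: the second counts as about the same as in the gas phase. Of the two solvents in the conductor-like model, acetonitrile gives the lower barrier, by 0.6 kcal/mol. By charge is meant the IAO charge. The labelled atoms are the four ring atoms as drawn, C3, O2, C8 and C4, and at them C4-C8 and O2-C3 break, and C4-C3 and C8-O2 each rise to a double bond. At the transition state the labelled atoms bear about as much charge, signs aside, as at the reactant end of the path: within 0.10 e. In every 100 of the 8,461 steps computed alike whose labelled atoms bear about as much charge, signs aside, at the transition state, within 0.10 e, acetonitrile in the conductor-like model lowers the barrier in 54, raises it in 13 and leaves it about the same in 33: this step belongs to the 54 with the lower barrier; in SMD acetonitrile leaves this step's barrier about the same.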